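I start with the bonds to be made and broken in `Clc1cccc([CH2:3]/[CH:11]=[CH:6]\[CH:8]=[CH:2]/[CH:1]=[CH2:4])c1>>Clc1cccc(/[CH:3]=[CH:11]/[CH:6]=[CH:8]\[CH:2]=[CH:1]/[CH3:4])c1`: H3-C4 forms and H3-C3 breaks.

The step drawn here, read from left to right, is a [1,7]-sigmatropic hydrogen shift.

I trace the chain now. C3 carries the chlorinated benzene ring and H3. From C3 the chain runs through C11, C6, C8, C2 and C1 to C4, a methylene end. H3 has to travel from one end of that chain to the other. C3-C11 rises to a double bond. C6-C8 rises to a double bond, and so does C2-C1. C11-C6 drops to a single bond, as does C8-C2, and C1-C4 drops to a single bond too. C4 becomes the carbon of a methyl group.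

The saddle point and the minima on both sides were optimised at B3LYP-D3(BJ)/def2-SVP. Every other level here is a single point on those geometries. I have three questions. How high is the barrier? What does going to each other level do to it? What reaction energy does each level give?

What follows is electronic energy at B3LYP-D3(BJ)/def2-SVP in the gas phase wherever nothing else is named, with each barrier counted from the reactant at its lowest located minimum.

I take the shifts before the barriers. The dispersion term inside the geometry's own level comes up for me at the start. At B3LYP-D3(BJ)/def2-SVP, in electronic energy, the D3(BJ) dispersion term lowers the barrier, counted from the reactant at its lowest located minimum, by 2.5 kcal/mol. Now the other functionals on the same basis set, one at a time. In electronic energy in the gas phase, the change from B3LYP-D3(BJ)/def2-SVP to PBE0-D3(BJ)/def2-SVP//B3LYP-D3(BJ)/def2-SVP lowers the barrier, counted from the reactant at its lowest located minimum, by 1.8 kcal/mol. In electronic energy in the gas phase, the change from B3LYP-D3(BJ)/def2-SVP to ωB97X-D/def2-SVP//B3LYP-D3(BJ)/def2-SVP raises the barrier, counted from the reactant at its lowest located minimum, by 2.5 kcal/mol. Then I turn to the other basis set. In electronic energy in the gas phase, the change from B3LYP-D3(BJ)/def2-SVP to B3LYP/6-31G(d)//B3LYP-D3(BJ)/def2-SVP raises the barrier, counted from the reactant at its lowest located minimum, by 3.6 kcal/mol (this shift includes the effect of dropping the dispersion correction). In electronic energy in the gas phase, the change from B3LYP-D3(BJ)/def2-SVP to M06-2X/6-31G(d)//B3LYP-D3(BJ)/def2-SVP raises the barrier, counted from the reactant at its lowest located minimum, by 4.1 kcal/mol.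

Now the barriers themselves, in the same order. The calculation gives an 18.2 kcal/mol barrier in electronic energy above the reactant at its lowest located minimum at B3LYP-D3(BJ)/def2-SVP in the gas phase. Next comes a 20.7 kcal/mol barrier in electronic energy above the reactant at its lowest located minimum at B3LYP/def2-SVP//B3LYP-D3(BJ)/def2-SVP in the gas phase. I write down a 16.3 kcal/mol barrier in electronic energy above the reactant at its lowest located minimum at PBE0-D3(BJ)/def2-SVP//B3LYP-D3(BJ)/def2-SVP in the gas phase. Then there is a 20.6 kcal/mol barrier in electronic energy above the reactant at its lowest located minimum at ωB97X-D/def2-SVP//B3LYP-D3(BJ)/def2-SVP in the gas phase. On the other basis set I get a 21.7 kcal/mol barrier in electronic energy above the reactant at its lowest located minimum at B3LYP/6-31G(d)//B3LYP-D3(BJ)/def2-SVP in the gas phase. I close this list with a 22.3 kcal/mol barrier in electronic energy above the reactant at its lowest located minimum at M06-2X/6-31G(d)//B3LYP-D3(BJ)/def2-SVP in the gas phase.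

Now the whole step, from the reactant to the product, level by level. I begin with a reaction energy of -7.6 kcal/mol in electronic energy between the separate, relaxed molecules of the two sides at B3LYP-D3(BJ)/def2-SVP in the gas phase. Next I note a reaction energy of -8.6 kcal/mol in electronic energy between the separate, relaxed molecules of the two sides at B3LYP/def2-SVP//B3LYP-D3(BJ)/def2-SVP in the gas phase. Then comes a reaction energy of -7.6 kcal/mol in electronic energy between the separate, relaxed molecules of the two sides at PBE0-D3(BJ)/def2-SVP//B3LYP-D3(BJ)/def2-SVP in the gas phase. After that I have a reaction energy of -5.8 kcal/mol in electronic energy between the separate, relaxed molecules of the two sides at ωB97X-D/def2-SVP//B3LYP-D3(BJ)/def2-SVP in the gas phase. The other basis set brings a reaction energy of -8.8 kcal/mol in electronic energy between the separate, relaxed molecules of the two sides at B3LYP/6-31G(d)//B3LYP-D3(BJ)/def2-SVP in the gas phase. My list ends with a reaction energy of -6.4 kcal/mol in electronic energy between the separate, relaxed molecules of the two sides at M06-2X/6-31G(d)//B3LYP-D3(BJ)/def2-SVP in the gas phase.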